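`O[CH3:5].[H]/[N:7]=[CH:9]/[CH:8]=[C:3]=C`

C5-C3 and N7-H5 have to be made and C5-H5 has to be broken in this reaction: `O[CH3:5].[H]/[N:7]=[CH:9]/[CH:8]=[C:3]=C>>C=[C:3](/[CH:8]=[CH:9]\[NH2:7])[CH2:5]O`. The class of this step gathers steps that start from two molecules, drawn from a public data set and recomputed at one level, in each of which, as here, a carbon-carbon bond forms, a hydrogen-nitrogen bond forms, a carbon-hydrogen bond breaks, a carbon-carbon single bond becomes a double bond, a carbon-carbon double bond becomes a single bond and a carbon-nitrogen double bond becomes a single bond. Of a structure only the changing bonds, and which of them have an atom in common, decide on membership; 9 non-hydrogen atoms is the largest member's size.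

One molecule is methanol, whose carbon C5 bears the hydroxyl group and three hydrogens, H5 among them. The other is an open chain of five heavy atoms. N7 carries one hydrogen and a double bond to C9, and C9 is joined by a single bond to C8. C8 and C3 share one double bond of an allene, and the second double bond of that allene runs from C3 to a methylene end. C9 and C8 carry one hydrogen each, and C3 carries none. The hydrogen taken from C5 goes to the imine nitrogen N7, and C5 itself attaches at C3, the central carbon of the allene. N7-C9 drops to a single bond, C8-C9 rises to a double bond and C3-C8 drops to a single bond. At the saddle point the reacting atoms form a ring of six atoms. The product is a conjugated diene: C9 now bears an amino group, and C3 bears a hydroxymethyl group.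

The two barriers told here count from the separated molecules; in this class two molecules meet at the saddle point; all at B3LYP-D3(BJ)/def2-SVP in the gas phase, the geometries and harmonic frequencies too. A barrier with zero-point energy is the electronic barrier plus the change in the energy that vibrations retain at absolute zero. This step's barrier is 34.5 kcal/mol in electronic energy and 33.7 kcal/mol with zero-point energy: a correction of -0.8 kcal/mol. In the 48 steps counted for this class the median correction is -1.2 kcal/mol, four in five from -2.0 kcal/mol to -0.3 kcal/mol; this step's correction lies inside that range. Taking 1.2 kcal/mol off the electronic barrier of each of these steps gave the one with zero-point energy to within 0.9 kcal/mol in at least four cases in five: the margin to keep. Checked on this step itself: 33.3 kcal/mol from the rule, 33.7 kcal/mol from the calculation, a distance of 0.4 kcal/mol, inside the margin. This step's electronic barrier is better taken from ωB97M-V/def2-TZVP, which on the same geometries gives 44.0 kcal/mol.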